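What does replacing the 3-fluorophenyl group of the aldehyde by a dimethylcarbamoyl group do to the barrier of its addition to the trifluoromethyl diene?

The diene is `[CH2:5]=[CH:2]/[CH:6]=[CH:3]/C(F)(F)F`, with the trifluoromethyl group on C3 and a bare methylene end at C5. The two aldehydes are `[O:7]=[CH:9]Cc1cccc(F)c1` and `CN(C)C(=O)C[CH:9]=[O:7]`. In each of them the carbonyl carbon C9 bears a methylene, and that methylene bears the varied group: an aromatic ring with a meta fluorine in one, an amide carbonyl in the other. The changed group therefore stands on no reacting atom; it is one carbon removed from C9. The reaction of the 3-fluorophenyl member is drawn as `FC(F)(F)/[CH:3]=[CH:6]/[CH:2]=[CH2:5].Fc1cccc(C[CH:9]=[O:7])c1>>Fc1cccc(C[C@H:9]2[C@H:3](C(F)(F)F)[CH:6]=[CH:2][CH2:5][O:7]2)c1`, and that of the dimethylcarbamoyl member as `FC(F)(F)/[CH:3]=[CH:6]/[CH:2]=[CH2:5].CN(C)C(=O)C[CH:9]=[O:7]>>CN(C)C(=O)C[C@@H:9]1[C@@H:3](C(F)(F)F)[CH:6]=[CH:2][CH2:5][O:7]1`. Two bonds form, C3-C9 and C5-O7, and they close a six-membered ring. C9-O7 drops to a single bond, as do C3-C6 and C2-C5, while C6-C2 rises to a double bond.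

The forecaster reasoned that the trifluoromethyl group would make the diene electron-poor. It reasoned that the aldehyde's ability to accept electron density from C3 would be the sensitive handle. Anything making C9 more electrophilic should lower the barrier. The dimethylcarbamoyl group was thought to withdraw electron density inductively from the aldehyde. The 3-fluorophenyl group would withdraw much more weakly. The forecaster expected the dimethylcarbamoyl member to have the lower barrier. It thought the insulating methylene would keep the gap small.

Here the level is ωB97M-V/def2-TZVP//B3LYP-D3(BJ)/def2-SVP in the gas phase, energies are told in electronic energy and a barrier is measured from the separated molecules, save where something else is named. Each member's transition state is the exo one; the endo paths are not compared here. On the direction of the effect, the blind forecast that the dimethylcarbamoyl member would have the lower barrier holds: the barrier in electronic energy above the separated molecules at ωB97M-V/def2-TZVP//B3LYP-D3(BJ)/def2-SVP in the gas phase for the 3-fluorophenyl member, 24.1 kcal/mol, is higher than that for the dimethylcarbamoyl member, 22.9 kcal/mol. For its size, the blind forecast of 1.5 kcal/mol for the gap by which the dimethylcarbamoyl member would lie below the other, both barriers taken in electronic energy above the separated molecules at ωB97M-V/def2-TZVP//B3LYP-D3(BJ)/def2-SVP in the gas phase, came out 0.3 kcal/mol too large, which counts as a hit. Set side by side, the barrier in electronic energy above the separated molecules at ωB97M-V/def2-TZVP//B3LYP-D3(BJ)/def2-SVP in the gas phase of the 3-fluorophenyl member lies 1.2 kcal/mol above that of the dimethylcarbamoyl member.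

Now the transition states. The methylene carrying the changed group stands on C9, and the bond to look at is C3-C9, then C5-O7. By bond order is meant the Wiberg bond order in the IAO basis, at B3LYP-D3(BJ)/def2-SVP. For these two bonds, the two members are about the same in the C3-C9 distance, the C5-O7 distance, the share of its change in bond order that C3-C9 has made and the share of its change in bond order that C5-O7 has made, all at the transition state. As for the position on the path, the transition state is central in both members.

The end of the step is the next question: the reaction energy in electronic energy between the separate, relaxed molecules of the two sides at ωB97M-V/def2-TZVP//B3LYP-D3(BJ)/def2-SVP in the gas phase for the dimethylcarbamoyl member, -27.7 kcal/mol, is higher than that for the 3-fluorophenyl member, -29.3 kcal/mol. One more comparison remains, on how far the effect hangs on the method of calculation: the barrier in electronic energy above the separated molecules at B3LYP-D3(BJ)/def2-SVP in the gas phase for the 3-fluorophenyl member, 16.5 kcal/mol, is higher than that for the dimethylcarbamoyl member, 15.2 kcal/mol.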